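`COc1ccc([C@:9]2(C)[CH:8]=[CH:1][CH2:5][S:4]2(=O)=O)cc1>>COc1ccc(/[C:9](C)=[CH:8]/[CH:1]=[CH2:5])cc1.O=[S:4]=O`

`C[C@:9]1(C2CCC2)[CH:8]=[CH:1][CH2:5][S:4]1(=O)=O>>C/[C:9](C1CCC1)=[CH:8]\[CH:1]=[CH2:5].O=[S:4]=O`

The pair shown is made of two reactions of a single class: from left to right as drawn, a cheletropic loss of sulfur dioxide from a 3-sulfolene to a diene each time.

The single change between the two structures is the group on C9: a 4-methoxyphenyl group in the 4-methoxyphenyl member, a cyclobutyl group in the cyclobutyl member. On the left-hand side of each reaction stands one molecule, a five-membered ring of S4, C5, C1, C8 and C9 with a double bond between C1 and C8; S4 carries two oxygen atoms, and C9 carries a methyl group beside the changed group. On the right-hand side stand two molecules: sulfur dioxide, made of S4 and its two oxygen atoms, and an open chain of C5, C1, C8 and C9. The same bonds differ between the two sides in both members. C9-S4 and C5-S4 are lost, and with them the ring, so S4 has no carbon neighbour on the right-hand side. C9-C8 and C1-C5, single bonds on the left-hand side, are double bonds on the right-hand side, and C8-C1 is a single bond there. The changed group is joined to C9 through a ring carbon in each member. On the left-hand side it stands on C9, an end of the lost bond C9-S4. On the right-hand side it stands on C9 at one end of the diene, on the double bond C9-C8.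

Structures are not part of the comparison: reactants and products are the gas-phase ones in both media; lower means more negative or less positive, and a lower member is named only where the two differ by more than 1.0 kcal/mol; both reaction energies are defined alike: the difference between the separate, relaxed molecules of the two sides, with the left-hand side subtracted; neither the kind of energy nor the level changes: each number is an electronic reaction energy at B3LYP-D3(BJ)/def2-SVP.

The 4-methoxyphenyl member's reaction energy in the gas phase amounts to 6.6 kcal/mol, the cyclobutyl member's to 10.4 kcal/mol; the difference comes to 3.8 kcal/mol, and the lower value belongs to the 4-methoxyphenyl member.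

For the reaction energy in a conductor-like polarizable continuum model of toluene the calculation returns 7.9 kcal/mol for the 4-methoxyphenyl member and 11.9 kcal/mol for the cyclobutyl member; the 4-methoxyphenyl member's reaction energy is the lower of the two, by 4.0 kcal/mol.

Subtracting the 4-methoxyphenyl member's reaction energy from the cyclobutyl member's gives the energy of a formal exchange: the cyclobutyl member's reaction forwards, the 4-methoxyphenyl member's backwards.

The 4-methoxyphenyl member's reaction energy shifts by +1.3 kcal/mol between the gas phase and the conductor-like model of toluene; the cyclobutyl member's shifts by +1.5 kcal/mol; the difference reads +3.8 kcal/mol in the gas phase and +4.0 kcal/mol in the conductor-like model of toluene and so changes by 0.2 kcal/mol.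

For 365 pairs from 285 reactions of the class, a reaction energy shifts by 1.7 kcal/mol in the median, a difference by 0.2 kcal/mol (sizes only); eight in ten differences change by 0.5 kcal/mol at most; of 269 pairs with a lower member in the gas phase, that member is still the lower in the conductor-like model of toluene in 262, the other one in none, and the call is too close in 7; this pair was itself counted.

Looking ahead to the next pair of this class, take the difference as it stands in the gas phase and use that value in the conductor-like model of toluene: eight pairs out of ten stay within 0.5 kcal/mol; of the 269 ranked pairs the ranking survives in 262; for a single reaction energy the median shift is 1.7 kcal/mol, two times the difference's 0.2 kcal/mol or more; what is measured is the change of medium, not the error of the continuum model.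

This pair: a change of 0.2 kcal/mol in the difference, within the 0.5 kcal/mol that covers eight pairs in ten; in the gas phase as in the conductor-like model of toluene, the lower reaction energy belongs to the 4-methoxyphenyl member.

How often such an estimate holds was counted on some computed cases of the class; for further cases it may hold less often.

The gas-phase reaction energies are better taken from ωB97M-V/def2-TZVP, which on the same geometries gives +14.8 kcal/mol for the 4-methoxyphenyl member and +18.0 kcal/mol for the cyclobutyl member.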